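I read the drawing first: `CCC(=O)/[C:9](=[CH:3]\COC[CH:4]=[CH2:1])[CH:6]=[CH2:2]>>CCC(=O)[C:9]1=[CH:6][CH2:2][CH2:1][C@@H:4]2COC[C@H:3]21`. C9 carries the ketone group. C3 carries a methylene that runs through the ether oxygen and a second methylene to C4. C1 and C2 are methylene ends. The diene runs C2, C6, C9, C3, and the alkene is C4 and C1.

As drawn, from left to right, this step is an intramolecular Diels-Alder reaction.

I commit to the bonds. Two bonds form, C3-C4 and C2-C1. C9-C6 rises to a double bond. C3-C9, C6-C2 and C4-C1 each drop to a single bond. The product carries a six-membered carbon ring fused to a five-membered ring that holds the oxygen. I take the path where the fusion is trans.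

How high should the climb be? The forecaster judged the dienophile to be unactivated. The forecaster thought the ketone group would do little to help. The forecaster expected the tether to hold the alkene close to the diene. The forecaster argued that a trans fusion would stretch the tether across the diene at an extra cost. Overall, the barrier was expected to exceed that of a plain diene adding to a plain alkene. And the reaction energy? Two pi bonds becoming two sigma bonds should release energy. The forecaster reasoned that the new ring double bond would stay conjugated with the ketone. The forecaster thought the trans fusion and the five-membered ring would trim the energy released.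

Now I fix the convention. Here the level is ωB97M-V/def2-TZVP//B3LYP-D3(BJ)/def2-SVP in the gas phase, energies are told in electronic energy and a barrier is measured from the reactant at its lowest located minimum, save where something else is named. The saddle point stands at a 22.9 kcal/mol barrier at ωB97M-V/def2-TZVP//B3LYP-D3(BJ)/def2-SVP in the gas phase, in electronic energy, above the reactant at its lowest located minimum. On the height of that climb, the blind forecast of 28.0 kcal/mol for the barrier in electronic energy above the reactant at its lowest located minimum at ωB97M-V/def2-TZVP//B3LYP-D3(BJ)/def2-SVP in the gas phase was 5.1 kcal/mol too high.

I go through the kinds of energy in turn. The first correction brings a 23.7 kcal/mol barrier at ωB97M-V/def2-TZVP//B3LYP-D3(BJ)/def2-SVP in the gas phase, in electronic energy with zero-point energy, above the reactant at its lowest located minimum. Next stands a 22.4 kcal/mol barrier at ωB97M-V/def2-TZVP//B3LYP-D3(BJ)/def2-SVP in the gas phase, in enthalpy, above the reactant at its lowest located minimum. Then I reach a 26.4 kcal/mol barrier at ωB97M-V/def2-TZVP//B3LYP-D3(BJ)/def2-SVP in the gas phase, in free energy (harmonic, 1 atm), above the reactant at its lowest located minimum.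

The treatment of low modes after Grimme places each vibration's entropy between that of a harmonic oscillator and that of a free rotor, nearer the rotor the softer the vibration, while zero-point energy and enthalpy stay harmonic. That treatment gives a 25.4 kcal/mol barrier at ωB97M-V/def2-TZVP//B3LYP-D3(BJ)/def2-SVP in the gas phase, in free energy (low modes after Grimme, 1 atm), above the reactant at its lowest located minimum.

I change the standard state now. The harmonic treatment gives a 26.4 kcal/mol barrier at ωB97M-V/def2-TZVP//B3LYP-D3(BJ)/def2-SVP in the gas phase, in free energy (harmonic, 1 M), above the reactant at its lowest located minimum. The Grimme treatment gives a 25.4 kcal/mol barrier at ωB97M-V/def2-TZVP//B3LYP-D3(BJ)/def2-SVP in the gas phase, in free energy (low modes after Grimme, 1 M), above the reactant at its lowest located minimum.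

Where does the count start? The minimum at the reactant end of the path is a starting point of its own, and from there I get a 21.3 kcal/mol barrier at ωB97M-V/def2-TZVP//B3LYP-D3(BJ)/def2-SVP in the gas phase, in electronic energy, above the minimum at the reactant end of the path.

Last, I ask where the step leads. The path ends with a -44.0 kcal/mol reaction energy at ωB97M-V/def2-TZVP//B3LYP-D3(BJ)/def2-SVP in the gas phase, in electronic energy, between the minima at the two ends of the path. The step shows a -42.4 kcal/mol reaction energy at ωB97M-V/def2-TZVP//B3LYP-D3(BJ)/def2-SVP in the gas phase, in electronic energy, between the reactant and the product, each at its lowest located minimum. I note a -41.8 kcal/mol reaction energy at B3LYP-D3(BJ)/def2-SVP in the gas phase, in electronic energy, between the minima at the two ends of the path. The blind forecast of -33.0 kcal/mol for the reaction energy in electronic energy between the reactant and the product, each at its lowest located minimum at ωB97M-V/def2-TZVP//B3LYP-D3(BJ)/def2-SVP in the gas phase was 9.4 kcal/mol too high.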